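A: The forecaster thought first of an imine adding across the carbon-nitrogen double bond of an isocyanate within one molecule. The starting material is `[H]/N=C/CN=C=O`, with labels `[H]/[N:3]=[CH:4]/C[N:8]=[C:5]=O`, and a single methylene carbon joins the two groups.

B: What has to happen, read from the drawing alone?

A: Two new bonds. N3-C5 forms and C4-N8 forms. The reacting atoms make a ring of four atoms. The product is `O=[C:5]1[NH:3][CH:4]2C[N:8]12`, in which the methylene carbon bridges N8 and C4 and so closes a further small ring beside the first.

B: How did the forecaster get from that skeleton to a barrier?

A: The forecaster reasoned that two small fused rings would make an energetically costly product. It thought that the bridgehead nitrogen could not flatten well, and that the ring carbonyl carbon would be forced into tight angles. The step should therefore cost energy, and a high barrier was expected. The forecaster concluded that the transition state would already look like the product. It also reasoned that the short tether would offer little help.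

B: And the two forming bonds?

A: The forecaster judged the attack of the imine nitrogen on the isocyanate carbon to be the easier part, so that bond was expected to be the tighter one at the saddle point. The isocyanate nitrogen was thought to be a weak nucleophile while it is still part of the cumulated system. The forecaster argued that its closure onto the imine carbon would also have to build the small ring with the tether, so that contact should stay the wider one.

B: Then the geometry. What does the located saddle point look like?

A: The calculation gives lengths of 1.99 Å for C4-N8 and 1.52 Å for N3-C5 at the transition state. For reference, the calculation gives C4-N8 measuring 1.49 Å at the product end of the path and N3-C5 measuring 1.39 Å.

B: Distances are one gauge. Is there an electronic one?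

A: Yes, with a convention to state: the bond orders are of Wiberg's kind, in the IAO basis and the charges are IAO charges, at B3LYP-D3(BJ)/def2-SVP. On that footing the bond order of C4-N8 at the transition state, 0.44, is smaller than that of N3-C5, 0.82. The calculation also finds that C4-N8 stands at 46% of its change in bond order at the transition state, and that N3-C5 stands at 72% of its change in bond order.

B: What of the two double bonds that are given up?

A: In the drawing C4-N3 drops to a single bond, and N8-C5 drops to a single bond. The calculation gives a bond order of 1.23 for C4-N3 and a bond order of 1.24 for N8-C5.

B: How do the changes spread over the path as a whole?

A: According to the calculation, along the path the bonds change in one stage. It assigns a synchronicity of 0.78 at the transition state, and the two forming bonds have made 59% of their change in bond order on average at the transition state.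

B: Now the energies. On what footing?

A: For all of them, the level is M06-2X/def2-TZVP//B3LYP-D3(BJ)/def2-SVP in the gas phase and the energies are given in electronic energy, unless something else is named; a barrier is counted from the minimum at the reactant end of the path. The calculation gives a reaction energy of 28.1 kcal/mol in electronic energy between the minima at the two ends of the path at M06-2X/def2-TZVP//B3LYP-D3(BJ)/def2-SVP in the gas phase.

B: How high is the climb, and does the functional matter?

A: By the calculation, the same saddle point gives a barrier in electronic energy above the minimum at the reactant end of the path in the gas phase of 52.7 kcal/mol at B3LYP-D3(BJ)/def2-SVP, 50.3 kcal/mol at ωB97M-V/def2-TZVP and 52.4 kcal/mol at M06-2X/def2-TZVP.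

B: Then the verdicts, item by item. The height?

A: On the height, the blind forecast of 48.0 kcal/mol for the barrier in electronic energy above the minimum at the reactant end of the path at M06-2X/def2-TZVP//B3LYP-D3(BJ)/def2-SVP in the gas phase came out 4.4 kcal/mol too low.

B: The place of the saddle point along the path?

A: On that point, the blind forecast that the transition state would be late does not hold: this is a central transition state.

B: The contact that closes the ring with the tether?

A: For this distance, the blind forecast of 1.95 Å for C4-N8 at the transition state came out 0.04 Å too short, which counts as a hit.

B: And the bond to the isocyanate carbon?

A: For that one, the forecast of 1.65 Å for N3-C5 came out 0.13 Å too long, which counts as a hit.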